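Let us put the step on the board and read it slowly: `CCC(=O)[C@H:4]1[CH:5]=[C:7](C(F)(F)F)[O:9]1>>CCC(=O)/[CH:4]=[CH:5]/[C:7](C(F)(F)F)=[O:9]`. We start on the left. C4 carries one hydrogen and the propanoyl group, whose carbonyl carbon is bonded directly to C4. C5 carries one hydrogen and is bonded to C4 and C7, and the ring double bond runs from C5 to C7. C7 carries the trifluoromethyl group and is bonded to O9, and O9 closes the four-membered ring back onto C4. Now the right side. The ring is gone, and the propanoyl group and the trifluoromethyl group stand at the two ends of an open chain. The one bond that breaks is O9-C4. In the drawing, O9-C7 rises to a double bond, C5-C4 rises to a double bond, and C7-C5 drops to a single bond.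

As drawn, from left to right, this step is a four-electron ring opening of a 2H-oxete.

We have two questions for the board. How high is the saddle point of this step above the reactant? And how far does that number differ from one level to another?

We look for the structures once: the saddle point and the minima on both sides are optimised at B3LYP-D3(BJ)/def2-SVP for the gas phase, and every other level here is a single point on those structures. Unless something else is named, barriers are counted from the reactant at its lowest located minimum and given in electronic energy, in the gas phase, at B3LYP-D3(BJ)/def2-SVP. For the step itself, the calculation gives a 26.0 kcal/mol barrier above the reactant at its lowest located minimum, in electronic energy at B3LYP-D3(BJ)/def2-SVP in the gas phase. Between the two ends we have a reaction energy of -28.7 kcal/mol between the reactant and the product, each at its lowest located minimum, in electronic energy at B3LYP-D3(BJ)/def2-SVP in the gas phase.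

We take the neighbouring names on the board first. The next level keeps the basis set of the geometry's level, and on the same geometries it has a 26.4 kcal/mol barrier above the reactant at its lowest located minimum, in electronic energy at B3LYP/def2-SVP//B3LYP-D3(BJ)/def2-SVP in the gas phase. For the two ends it has a reaction energy of -29.0 kcal/mol between the reactant and the product, each at its lowest located minimum, in electronic energy at B3LYP/def2-SVP//B3LYP-D3(BJ)/def2-SVP in the gas phase. In electronic energy in the gas phase, the change from B3LYP-D3(BJ)/def2-SVP to B3LYP/def2-SVP//B3LYP-D3(BJ)/def2-SVP moves the barrier, counted from the reactant at its lowest located minimum, by 0.4 kcal/mol: the two values count as about the same.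

What happens when we exchange the basis set alone? The step now comes out with a 24.8 kcal/mol barrier above the reactant at its lowest located minimum, in electronic energy at B3LYP-D3(BJ)/6-31G(d)//B3LYP-D3(BJ)/def2-SVP in the gas phase, and the two ends with a reaction energy of -28.9 kcal/mol between the reactant and the product, each at its lowest located minimum, in electronic energy at B3LYP-D3(BJ)/6-31G(d)//B3LYP-D3(BJ)/def2-SVP in the gas phase. In electronic energy in the gas phase, the change from B3LYP-D3(BJ)/def2-SVP to B3LYP-D3(BJ)/6-31G(d)//B3LYP-D3(BJ)/def2-SVP lowers the barrier, counted from the reactant at its lowest located minimum, by 1.2 kcal/mol.

Two names remain, and each differs from the geometry's level in functional and in basis set alike. We write up the first of them on the same structures, where the calculation has a 33.0 kcal/mol barrier above the reactant at its lowest located minimum, in electronic energy at M06-2X/def2-TZVP//B3LYP-D3(BJ)/def2-SVP in the gas phase. Its two ends stand at a reaction energy of -24.0 kcal/mol between the reactant and the product, each at its lowest located minimum, in electronic energy at M06-2X/def2-TZVP//B3LYP-D3(BJ)/def2-SVP in the gas phase. In electronic energy in the gas phase, the change from B3LYP-D3(BJ)/def2-SVP to M06-2X/def2-TZVP//B3LYP-D3(BJ)/def2-SVP raises the barrier, counted from the reactant at its lowest located minimum, by 7.0 kcal/mol.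

The last name on our list gives a 29.2 kcal/mol barrier above the reactant at its lowest located minimum, in electronic energy at ωB97X-D/6-311+G(d,p)//B3LYP-D3(BJ)/def2-SVP in the gas phase. For its two ends we write down a reaction energy of -25.4 kcal/mol between the reactant and the product, each at its lowest located minimum, in electronic energy at ωB97X-D/6-311+G(d,p)//B3LYP-D3(BJ)/def2-SVP in the gas phase. In electronic energy in the gas phase, the change from B3LYP-D3(BJ)/def2-SVP to ωB97X-D/6-311+G(d,p)//B3LYP-D3(BJ)/def2-SVP raises the barrier, counted from the reactant at its lowest located minimum, by 3.2 kcal/mol.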